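`C=C[N:8]=[N+:4]=[N-:5].CC[C:2]#[C:6]C(=O)OC`

The ring in which the bonds change has five atoms: N8, N4 and N5 from the azide and C2 and C6 from the alkyne. One reactant, `C=C[N:8]=[N+:4]=[N-:5]`, is vinyl azide, an unbranched chain of three nitrogen atoms with a vinyl group on N8. As drawn, N8 is doubly bonded to N4 and N4 doubly bonded to N5; N4 carries a formal positive charge and N5 a formal negative charge. N5 is the open end of the chain and bears no substituent. The other reactant, `CC[C:2]#[C:6]C(=O)OC`, is an alkyne with a triple bond between C2 and C6. An ethyl group sits on C2, and a methyl ester group sits on C6, joined through its carbonyl carbon. Neither alkyne carbon bears a hydrogen. The whole change is `C=C[N:8]=[N+:4]=[N-:5].CC[C:2]#[C:6]C(=O)OC>>C=C[n:8]1[n:4][n:5][c:6](C(=O)OC)[c:2]1CC`. N8-C2 forms at one end of the azide chain and N5-C6 forms at the other, so the three nitrogen atoms and the two alkyne carbons close into a ring. In the same step, the bond orders of N8-N4, N4-N5 and C2-C6 go down. The product, `C=C[n:8]1[n:4][n:5][c:6](C(=O)OC)[c:2]1CC`, is a triazole: a five-membered ring of three adjacent nitrogen atoms and two adjacent carbon atoms. Each group stays on the atom that carried it. The vinyl group stands on ring atom N8, the ethyl group on C2, which is bonded to N8, and the ester group on C6, which is bonded to N5. N4 lies between N8 and N5, and neither N4 nor N5 carries a group. The ethyl group thus has the vinyl group on one side and the ester group on the other. 56 reactions that we have computed ourselves make up a card of this reaction's class: each, as drawn, a 1,3-dipolar cycloaddition of an azide to an alkyne, each with a path that joins its two ends; all of them pair an azide with an internal alkyne or ethyne. Energies are electronic energies at ωB97M-V/def2-TZVP//B3LYP-D3(BJ)/def2-SVP in the gas phase; a barrier counts from the separated molecules. The card's barriers have a median of 20.0 kcal/mol; eight of ten lie between 15.1 kcal/mol and 21.6 kcal/mol. Tried on its own members, each left out in turn, the median of the others misses the calculated barrier by 2.0 kcal/mol on the mean; 75% of these estimates lie within two kcal/mol. The card's estimate for this reaction, made without it, comes to 20.0 kcal/mol. Computed for this reaction itself, the barrier is 18.8 kcal/mol. This barrier lies inside the span in which eight of ten of the card's barriers lie. At 1.2 kcal/mol too high, the estimate's miss is smaller than the card's mean error of 2.0 kcal/mol. At the saddle point, N8-C2: between 2.15 Å and 2.30 Å in eight of ten of the card's reactions, 2.23 Å by the card's estimate, 2.15 Å in the calculation; N5-C6: between 2.12 Å and 2.25 Å in eight of ten of the card's reactions, 2.16 Å by the card's estimate, 2.21 Å in the calculation. The saddle point is early, judged by how far the bond changes have come.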